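I begin with the drawing. Here is the step: `C[N+:1](=[CH2:9])[CH-:8][C:6](Br)=[C:2](C)[CH3:3]>>C[N:1]([CH3:9])/[CH:8]=[C:6](/Br)[C:2](C)=[CH2:3]`. N1 carries a methyl group and the methylene carbon C9, and it bears the formal positive charge. C8 is bonded to N1, has one hydrogen and bears the formal negative charge. C6 is bonded to C8 and carries bromine. C2 is doubly bonded to C6 and carries two methyl groups, and C3 is one of them.

The step drawn here, read from left to right, is a [1,6] shift of hydrogen from a methyl group, cis to the dipole on the far carbon of the vinyl group, to the methylene end of a vinyl azomethine ylide, giving an N-methyl-1-aminodiene.

So H3 has to leave C3 and arrive at C9. H3-C9 forms. H3-C3 breaks. C3-C2 rises to a double bond. C2-C6 drops to a single bond. C6-C8 rises to a double bond. N1-C9 drops to a single bond. The right side carries no formal charges.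

How high is the saddle point of this step? Is that height one number, or does it depend on the kind of energy I quote? And where does the step end in energy?

I need a reference now. Here the level is ωB97M-V/def2-TZVP//B3LYP-D3(BJ)/def2-SVP in the gas phase, energies are told in electronic energy and a barrier is measured from the reactant at its lowest located minimum, save where something else is named.

The saddle point stands at a barrier of 8.4 kcal/mol in electronic energy above the reactant at its lowest located minimum at ωB97M-V/def2-TZVP//B3LYP-D3(BJ)/def2-SVP in the gas phase.

I move one term on. The step now has a barrier of 6.8 kcal/mol in electronic energy with zero-point energy above the reactant at its lowest located minimum at ωB97M-V/def2-TZVP//B3LYP-D3(BJ)/def2-SVP in the gas phase.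

The enthalpy of activation is the difference in heat content between the saddle point and the reactant at constant pressure, with thermal motion counted in. The step has a barrier of 5.8 kcal/mol in enthalpy above the reactant at its lowest located minimum at ωB97M-V/def2-TZVP//B3LYP-D3(BJ)/def2-SVP in the gas phase. The barrier, counted from the reactant at its lowest located minimum, falls by 2.6 kcal/mol when enthalpy takes the place of electronic energy at B3LYP-D3(BJ)/def2-SVP in the gas phase.

I move one term on again. The step has a barrier of 8.2 kcal/mol in free energy (harmonic, 1 atm) above the reactant at its lowest located minimum at ωB97M-V/def2-TZVP//B3LYP-D3(BJ)/def2-SVP in the gas phase. The barrier, counted from the reactant at its lowest located minimum, moves by 0.2 kcal/mol when free energy (harmonic, 1 atm) takes the place of electronic energy at B3LYP-D3(BJ)/def2-SVP in the gas phase: the two values count as about the same.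

I change the treatment of the low modes. The step then has a barrier of 7.7 kcal/mol in free energy (low modes after Grimme, 1 atm) above the reactant at its lowest located minimum at ωB97M-V/def2-TZVP//B3LYP-D3(BJ)/def2-SVP in the gas phase.

The standard state is my last switch. The harmonic treatment gives a barrier of 8.2 kcal/mol in free energy (harmonic, 1 M) above the reactant at its lowest located minimum at ωB97M-V/def2-TZVP//B3LYP-D3(BJ)/def2-SVP in the gas phase. The low modes after Grimme give a barrier of 7.7 kcal/mol in free energy (low modes after Grimme, 1 M) above the reactant at its lowest located minimum at ωB97M-V/def2-TZVP//B3LYP-D3(BJ)/def2-SVP in the gas phase.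

Now I ask where the step ends. The step has a reaction energy of -19.9 kcal/mol in electronic energy between the minima at the two ends of the path at B3LYP-D3(BJ)/def2-SVP in the gas phase. It has a reaction energy of -23.2 kcal/mol in electronic energy between the minima at the two ends of the path at ωB97M-V/def2-TZVP//B3LYP-D3(BJ)/def2-SVP in the gas phase.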